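How high is the barrier of this step, `CO[C@@:4]12[CH:11]=[CH:7][C@@H:2]([C:5](=O)[O:10]1)[C:6](C)=[CH:1]2>>CO[c:4]1[cH:11][cH:7][cH:2][c:6](C)[cH:1]1.O=[C:5]=[O:10]`, and what does its transition state look like?

Let us begin with what the forecaster could see, and what it could not. It had the drawn structures and the two bonds marked as breaking, C2-C5 and C4-O10. It had no number from the calculation, neither a length nor an energy, so everything it wrote came from reading the drawing.

You can do that reading yourself. The reactant holds a six-membered carbon ring with two double bonds, and a further bridge of one carbon and one oxygen spans that ring. The bridgeheads are C2 and C4. C2 carries a hydrogen and is joined to the carbonyl carbon C5, while C4 carries the methoxy group and is joined to the ring oxygen O10. C6 carries the methyl group, and the two double bonds of the ring are C7-C11 and C6-C1. On the product side stand the ring, now carrying just the methoxy and methyl groups, and carbon dioxide, which holds C5, O10 and the carbonyl oxygen. As drawn, from left to right, this step is a retro-Diels-Alder loss of carbon dioxide from the bicyclic adduct of a 2-pyrone and an alkyne.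

The forecaster reasoned that an aromatic ring and a very stable gas molecule should make the step strongly exothermic. The forecaster concluded that the transition state should therefore be early, with both breaking bonds only moderately stretched. The forecaster argued that positive character should build up on C4 as C4-O10 stretches, and it expected the methoxy oxygen to stabilise that centre. The forecaster judged the carbon-oxygen bond to be the weaker of the two bonds to the bridge. The neighbouring alkene carbon C6 would offer C2 much less help than the methoxy group would give C4. The forecaster pictured C4-O10 stretched well beyond C2-C5 at the transition state. The forecaster judged this loss of carbon dioxide to be moderately easy on heating, and it expected the methoxy group at the breaking carbon-oxygen bond to lower the barrier further.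

Now let us see what the calculation gives, taking the two breaking bonds in turn. The optimised structure of the bridged molecule has a C2-C5 distance of 1.55 Å at the reactant end of the path and a C4-O10 distance of 1.49 Å. Following the breaking bonds along the path, the calculation arrives at a C2-C5 distance of 1.65 Å at the transition state, and the forecast of 1.90 Å for C2-C5 turned out 0.25 Å too long. For the carbon-oxygen bond the optimised structure shows a C4-O10 distance of 1.91 Å, and the forecast of 2.20 Å for C4-O10 turned out 0.29 Å too long.

Distances are one measure; bond orders are a second. Bond orders are Wiberg bond orders in the IAO basis and charges are IAO charges, at B3LYP-D3(BJ)/def2-SVP. The two breaking bonds stand as C2-C5 with a bond order of 0.76 at the transition state and C4-O10 with a bond order of 0.43. Among the ring bonds drawn double in the reactant, the structure has C7-C11 with a bond order of 1.79 and C6-C1 with a bond order of 1.74. In the bridge itself the calculation has O10-C5 with a bond order of 1.33. Bond by bond, C2-C5 has covered 16% of the way to its product bond order, and C4-O10 has covered 48% of the way to its product bond order. The two breaking bonds have made 32% of their change in bond order on average. Seen along the whole path, the path has a single stage, and along the path C4-O10 changes before C2-C5. Turning to the position of the transition state, the blind forecast that the transition state would be early holds: the transition state is early.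

Last come the energies. Here the level is M06-2X/def2-TZVP//B3LYP-D3(BJ)/def2-SVP in the gas phase, energies are told in enthalpy and a barrier is measured from the minimum at the reactant end of the path, save where something else is named. Across the whole step the calculation has a reaction energy of -46.1 kcal/mol at M06-2X/def2-TZVP//B3LYP-D3(BJ)/def2-SVP in the gas phase, in enthalpy, between the minima at the two ends of the path.

Continuum surroundings enter the calculation next. Going from the gas phase to a conductor-like polarizable continuum model of acetonitrile at B3LYP-D3(BJ)/def2-SVP, in electronic energy, lowers the barrier, counted from the reactant at its lowest located minimum, by 2.8 kcal/mol. Going from the gas phase to a conductor-like polarizable continuum model of toluene at B3LYP-D3(BJ)/def2-SVP, in electronic energy, lowers the barrier, counted from the reactant at its lowest located minimum, by 1.5 kcal/mol.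

One set of structures, the saddle point and the minima on both sides as optimised at B3LYP-D3(BJ)/def2-SVP, gives a barrier in enthalpy above the minimum at the reactant end of the path in the gas phase of 5.4 kcal/mol at B3LYP-D3(BJ)/def2-SVP, 9.5 kcal/mol at M06-2X/6-311+G(d,p), 9.1 kcal/mol at ωB97M-V/def2-TZVP, 7.9 kcal/mol at ωB97X-D/def2-TZVP and 9.7 kcal/mol at M06-2X/def2-TZVP. The blind forecast of 24.0 kcal/mol for the barrier in enthalpy above the minimum at the reactant end of the path at M06-2X/def2-TZVP//B3LYP-D3(BJ)/def2-SVP in the gas phase turned out 14.3 kcal/mol too high.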